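Which bonds have to be made and broken in `CCC[C@@H:4]1[CH2:8][CH:9]=[N:5]1>>CCC/[CH:4]=[N:5]\[CH:9]=[CH2:8]`? C8-C4 breaks. C8-C9 rises to a double bond, N5-C4 rises to a double bond, and C9-N5 drops to a single bond. One bond is lost outright, and no bond appears between atoms that were unbonded: the other three only change order.

What does the reactant look like? Its ring has four atoms, running C4, C8, C9, N5, with N5 bonded back to C4. C9 and N5 share the one double bond of the molecule. C8 is a methylene carbon between C4 and C9. C4 bears a propyl group and one hydrogen, and it is the one stereocentre of `CCC[C@@H]1CC=N1`.

Which atoms stay as they are? No hydrogen moves: C8 holds two hydrogens on both sides of the arrow, and C9 and C4 hold one each. The propyl group stays on C4 and takes no part in any bond that changes. No atom carries a formal charge on either side.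

What comes out? With the ring open, the product is the chain `[CH2:8]=[CH:9]/[N:5]=[CH:4]\CCC`, whose atoms run C8, C9, N5, C4 and then the propyl group. Its two double bonds are C8-C9 and N5-C4, with the single bond C9-N5 between them. The count of electron pairs balances: one single bond is lost and one double bond is gained. C4 is now a doubly bonded carbon and a stereocentre no longer. As drawn, the propyl group and C9 stand on the same side of N5-C4.

How high is the barrier to this ring opening?

Each number in a solvent rests on single points at the gas-phase geometries, in electronic energy at B3LYP-D3(BJ)/def2-SVP, and is set against the gas phase; the barrier is counted from the minimum at the reactant end of the path; up to 0.5 kcal/mol counts as about the same. For this ring opening the calculation finds a barrier of 36.7 kcal/mol in the gas phase.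

Acetonitrile raises the barrier by 0.5 kcal/mol in the conductor-like model and raises it by 1.2 kcal/mol in SMD: the first counts as about the same as in the gas phase. Toluene raises the barrier by 0.3 kcal/mol in the conductor-like model and raises it by 0.9 kcal/mol in SMD: the first counts as about the same as in the gas phase. Between the two solvents in the conductor-like model the barrier differs by 0.2 kcal/mol, which counts as about the same.

By charge is meant the IAO charge. The labelled atoms are C4, C8, C9 and N5, the atoms of the ring as drawn in the reactant; at them C8-C4 breaks, C8-C9 rises to a double bond, N5-C4 rises to a double bond and C9-N5 drops to a single bond. The labelled atoms bear 0.12 e more charge, whatever its sign, at the transition state than at the reactant end of the path. Take 100 steps computed alike whose labelled atoms bear over 0.10 e more charge, signs aside, at the transition state: acetonitrile in the conductor-like model lowers the barrier in 64 of them, leaves it about the same in 20 and raises it in 16; this step is among the 20 with about the same barrier; in SMD acetonitrile raises this step's barrier.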